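On the left of `c1cncc([C@H:6]2[CH:1]=[CH:8][O:7]2)c1>>c1cncc(/[CH:6]=[CH:1]\[CH:8]=[O:7])c1`, C6 carries one hydrogen and a six-membered ring that holds one nitrogen, and it is bonded to C1 and to O7, so the nitrogen ring sits on the carbon next to the oxygen. The atoms C6, C1, C8 and O7 make up a ring of four atoms: three carbons and one oxygen. C1 and C8 each carry one hydrogen and share the double bond of that ring, and O7 closes it by its single bonds to C8 and C6. C6 is the one stereocentre in the drawing. In the nitrogen ring, the nitrogen stands two bonds from the carbon that is attached to C6, and no bond at that nitrogen changes in this step. Nothing on either side carries a formal charge.

On the right the four-atom ring is gone. An open chain runs from the nitrogen ring through C6 and C1 to C8, and O7 is now the oxygen of an aldehyde group at the end of it. C6 and C1 share a double bond, drawn with the nitrogen ring and C8 on the same side, and C6 is a stereocentre no more. Both sides hold the same atoms, so this is one molecule rearranging, with no partner coming in and nothing leaving. The hydrogens stay on C6, C1 and C8.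

Setting the two drawings side by side gives me the bookkeeping. O7-C6 breaks, and it is the one bond that goes away. The double bond of the ring moves out of C8-C1, which drops to a single bond. As a synthetic chemist, what I still want to know is how high the barrier to this ring opening stands.

Energies are electronic, at B3LYP-D3(BJ)/def2-SVP; the barrier is counted from the minimum at the reactant end of the path; each number in a solvent rests on single points at the gas-phase geometries and is set against the gas phase; 0.5 kcal/mol or less counts as about the same. The calculation finds a barrier of 24.3 kcal/mol in the gas phase for this ring opening. Acetonitrile lowers the barrier by 1.6 kcal/mol in the conductor-like model and lowers it by 1.2 kcal/mol in SMD. Toluene lowers the barrier by 0.8 kcal/mol in the conductor-like model and lowers it by 0.5 kcal/mol in SMD: the second counts as about the same as in the gas phase. Acetonitrile leaves the barrier 0.8 kcal/mol below where toluene leaves it, both in the conductor-like model. The charges are IAO charges. The labelled atoms are C6, which carries the nitrogen ring, then C1, C8 and O7; at them O7-C6 breaks, O7-C8 and C1-C6 each rise to a double bond, and C8-C1 drops to a single bond. At the transition state the labelled atoms bear 0.22 e more charge, signs aside, than at the reactant end of the path. Of every 100 steps computed alike whose labelled atoms bear over 0.10 e more charge, signs aside, at the transition state, acetonitrile in the conductor-like model lowers the barrier in 64, leaves it about the same in 20 and raises it in 16: this step is one of the 64 with the lower barrier; in SMD acetonitrile lowers this step's barrier.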